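`O=[C:8]=[CH:9]Cl.Fc1ccc([CH:3]=[O:2])cc1>>O=[C:8]1[C@@H:9](Cl)[C@H:3](c2ccc(F)cc2)[O:2]1`

`O=[C:8]=[CH:9]Br.Fc1ccc([CH:3]=[O:2])cc1>>O=[C:8]1[C@H:9](Br)[C@@H:3](c2ccc(F)cc2)[O:2]1`

As drawn, from left to right, either reaction is a [2+2] cycloaddition of a ketene with a carbonyl compound to a beta-lactone.

One atom separates the two structures: the chlorine on C9 of the chloro member stands as a bromine on C9 of the bromo member. Each member pairs its halogenated ketene with the same aldehyde, a benzaldehyde that carries a fluorine on the ring carbon opposite the formyl group. In the ketene, C8 is the central carbon, doubly bonded to its oxygen and to C9, and C9 carries one hydrogen and the halogen. In the aldehyde, C3 carries one hydrogen and the aromatic ring and is doubly bonded to O2. Two bonds form, the same in both members: C9-C3 joins the halogen-bearing ketene carbon to the aldehyde carbon, and C8-O2 joins the central ketene carbon to the aldehyde oxygen. C9-C8 drops to a single bond, and C3-O2 drops to a single bond. The changed halogen is attached directly to C9, an atom that gains a bond; the ring fluorine lies further off and is common to both members. Each product is a beta-lactone, a four-membered ring of one oxygen and three carbons. In that ring, C8 is the lactone carbonyl carbon, C9 bears the halogen and C3 bears the fluorinated aromatic ring.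

A barrier means, for both members, the height above the separated molecules; both kinds of energy rest on the geometries computed at B3LYP-D3(BJ)/def2-SVP, and the harmonic frequencies are computed there too; all barriers here come from one level, B3LYP-D3(BJ)/def2-SVP, in the gas phase; a gap is called only where it is larger than 1.0 kcal/mol; for the free energies every molecule counts as an ideal gas at 1 atm and 298.15 K; from two separated molecules a barrier in free energy also counts the free motion that is lost when the two move as one at the saddle point, which the electronic energy leaves out.

For the chloro member the barrier in electronic energy is 8.9 kcal/mol, for the bromo member it is 10.5 kcal/mol; the gap is 1.6 kcal/mol, and the lower barrier is the chloro member's.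

The barriers in free energy are 22.8 kcal/mol for the chloro member and 24.5 kcal/mol for the bromo member, a gap of 1.7 kcal/mol with the chloro member as the lower.

With the change of the kind of energy the chloro member's barrier moves by +13.9 kcal/mol and the bromo member's by +14.0 kcal/mol: the gap (the bromo member's barrier less the chloro member's) goes from +1.6 kcal/mol to +1.7 kcal/mol and so moves by 0.1 kcal/mol.

Among 461 counted pairs that 357 reactions of the class form, the sizes of the moves have these medians: 14.1 kcal/mol for a barrier, 0.3 kcal/mol for a gap; for eight of ten gaps the move is 0.8 kcal/mol or less; counted over the 338 pairs whose gap is called in electronic energy: the same order in free energy in 325, the other order in none, too close to call in 13; the count takes in this pair too.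

If a further pair of this class is in question, carry the gap over from electronic energy to free energy unchanged and allow 0.8 kcal/mol, which covers eight cases of ten; against a gap's 0.3 kcal/mol, a barrier's own median move is 14.1 kcal/mol: twice as much or more; the 0.8 kcal/mol comes from the spread of the gaps' moves and says nothing of the error of the harmonic treatment.

This pair's own move of the gap, 0.1 kcal/mol, lies within the 0.8 kcal/mol that covers eight cases of ten; the pair's order holds: the chloro member has the lower barrier in electronic energy and in free energy.

How often such an estimate holds was counted on some computed cases of the class; for further cases it may hold less often.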